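Exam question: which bonds change in `Fc1cccc(-c2ccc[c:3]([N:6]=[N+:5]=[N-:4])[n:9]2)c1>>Fc1cccc(-c2ccc[c:3]3[n:6][n:5][n:4][n:9]23)c1`, where does the transition state lie on the path, and how high is the barrier?

Answer. At the reactant end stands `[N-:4]=[N+:5]=[N:6][c:3]1cccc(-c2cccc(F)c2)[n:9]1`, a pyridine ring with ring nitrogen N9 flanked by two substituted carbons. C3 carries the azide group, a chain of three nitrogens joined to C3 through N6, with N5 in the middle and N4 at the end. In this drawing N5 has the formal positive charge and N4 the formal negative charge. The other carbon beside N9 carries a phenyl ring with a fluorine atom on it. N9 and N4 have no bond between them here.

On the other side of the arrow stands `Fc1cccc(-c2ccc[c:3]3[n:6][n:5][n:4][n:9]23)c1`, which has a new five-membered ring fused to the six-membered ring and shows no formal charges. The new ring is made of C3, N6, N5, N4 and N9. One bond forms, N9-N4, and it closes this ring. No bond breaks: C3-N6 and N5-N4 join the same atoms on both sides of the arrow. The fluorine-bearing phenyl ring takes no part in the bond changes.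

As drawn, from left to right, this step is an azide-tetrazole ring closure.

Four questions are open. Where on the path does the transition state lie? How high is it? How far has the new bond come at the points along the way? In how many stages do the bonds change?

What follows is electronic energy at B3LYP-D3(BJ)/def2-SVP in the gas phase wherever nothing else is named, with each barrier counted from the minimum at the reactant end of the path. Bond orders are Wiberg bond orders in the IAO basis.

The distance to watch on the climb is the gap between N9 and N4, the two atoms that the drawing of the reactant leaves unbonded. At 25% of the stretch of the path in which the bonds change the electronic energy at B3LYP-D3(BJ)/def2-SVP in the gas phase is 18.8 kcal/mol above the minimum at the reactant end of the path, with N9-N4 at 2.22 Å (bond order 0.23).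

The next place to look is the top of the climb. Where on the stretch does it stand? The transition state comes at 50% of the stretch of the path in which the bonds change.

How high is that top? The climb to the saddle point comes out as a 20.9 kcal/mol barrier in electronic energy above the minimum at the reactant end of the path at B3LYP-D3(BJ)/def2-SVP in the gas phase. Beside it stands a 20.1 kcal/mol barrier in electronic energy above the minimum at the reactant end of the path at ωB97M-V/def2-TZVP//B3LYP-D3(BJ)/def2-SVP in the gas phase.

Now the bond changes at this saddle point. How do they stand at it? Judged by how far the bond changes have come, the transition state is early.

At what point of the stretch is the new bond midway in its change? N9-N4 reaches half of its change at 60% of the stretch of the path in which the bonds change.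

In how many stages do the bonds change? Along the path the bonds change in one stage.

Past the saddle point the path goes on, and the pair to look at is once more N9 and N4. At 77% of the stretch of the path in which the bonds change the electronic energy at B3LYP-D3(BJ)/def2-SVP in the gas phase is 16.4 kcal/mol above the minimum at the reactant end of the path, with N9-N4 at 1.67 Å (bond order 0.83). At 77% of that stretch the path is not yet at its end: the energy there lies 12.9 kcal/mol above the minimum at the product end of the path. The step has a 3.5 kcal/mol reaction energy in electronic energy between the minima at the two ends of the path at B3LYP-D3(BJ)/def2-SVP in the gas phase. This step's reaction energy is better taken from ωB97M-V/def2-TZVP, which on the same geometries gives -2.4 kcal/mol. In electronic energy the step is therefore downhill, not uphill.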